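In `C[C:3]1=[CH:5][C@@H:7]2[C:9](=O)[O:10][C@H:6]1[CH:1]=[C:2]2c1ccc([N+](=O)[O-])cc1>>C[c:3]1[cH:5][cH:7][c:2](-c2ccc([N+](=O)[O-])cc2)[cH:1][cH:6]1.O=[C:9]=[O:10]` two bonds have to break, C7-C9 and C6-O10, and the drawing marks none as newly formed between atoms that were apart. The step drawn here, read from left to right, is a retro-Diels-Alder loss of carbon dioxide from the bicyclic adduct of a 2-pyrone and an alkyne.

Read the structures before any number. In the reactant a bridge of C9 and O10 spans C7 and C6, and C9 also carries a carbonyl oxygen. Cut C7-C9 and C6-O10 and that bridge leaves as carbon dioxide, where O10-C9 rises to a double bond. The remaining six carbons, C1, C2, C3, C5, C6 and C7, form one ring in the reactant and in the product. That ring bears the methyl group on C3 and the nitrophenyl group on C2. It is drawn with double bonds at C5-C3 and C2-C1 and ends as a benzene ring, so C7-C5, C7-C2, C3-C6 and C6-C1 gain double-bond character, while C5-C3 and C2-C1 give some of theirs up.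

The drawing settles the bonds; it leaves open how high the step stands. What has to be known? The height of one saddle point, yes, but height in which energy, measured from which starting structure, at which level of theory, in which medium? A barrier quoted bare offers nothing to check it against. The terms come ahead of the value: unless something else is named, an energy here is an electronic energy at ωB97M-V/def2-TZVP on geometries from B3LYP-D3(BJ)/def2-SVP in the gas phase, and a barrier is counted from the reactant at its lowest located minimum. On those terms the step carries a barrier of 18.9 kcal/mol in electronic energy above the reactant at its lowest located minimum at ωB97M-V/def2-TZVP//B3LYP-D3(BJ)/def2-SVP in the gas phase.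

Does that value belong to the molecule or to the method? Keep the structures still and change only the level of theory. On the geometries optimised at B3LYP-D3(BJ)/def2-SVP, the saddle point's and those of the minima on both sides, the barrier in electronic energy above the reactant at its lowest located minimum in the gas phase comes to 14.1 kcal/mol at B3LYP-D3(BJ)/def2-SVP, 13.9 kcal/mol at B3LYP/6-31G(d), 13.2 kcal/mol at B3LYP-D3(BJ)/6-31G(d) and 18.9 kcal/mol at ωB97M-V/def2-TZVP. The level that produced the geometries is the natural reference, and each gap deserves a look of its own. Going from B3LYP-D3(BJ)/def2-SVP to B3LYP/6-31G(d)//B3LYP-D3(BJ)/def2-SVP, in electronic energy in the gas phase, moves the barrier, counted from the reactant at its lowest located minimum, by 0.2 kcal/mol, which counts as about the same. The companion comparison keeps the same reference. Going from B3LYP-D3(BJ)/def2-SVP to B3LYP-D3(BJ)/6-31G(d)//B3LYP-D3(BJ)/def2-SVP, in electronic energy in the gas phase, moves the barrier, counted from the reactant at its lowest located minimum, by 0.9 kcal/mol, which counts as about the same.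

The gas phase is itself an assumption, and it has to be tested. What does a surrounding continuum do to the barrier? Two solvents were tried, each with two continuum models. Going from the gas phase to a conductor-like polarizable continuum model of acetonitrile at B3LYP-D3(BJ)/def2-SVP, in electronic energy, moves the barrier, counted from the reactant at its lowest located minimum, by 0.7 kcal/mol, which counts as about the same, and going from the gas phase to the SMD (solvation model based on density) continuum model of acetonitrile at B3LYP-D3(BJ)/def2-SVP, in electronic energy, moves the barrier, counted from the reactant at its lowest located minimum, by 0.4 kcal/mol, which counts as about the same. The other solvent gets the same pair of models. Going from the gas phase to a conductor-like polarizable continuum model of toluene at B3LYP-D3(BJ)/def2-SVP, in electronic energy, moves the barrier, counted from the reactant at its lowest located minimum, by 0.3 kcal/mol, which counts as about the same, and going from the gas phase to the SMD (solvation model based on density) continuum model of toluene at B3LYP-D3(BJ)/def2-SVP, in electronic energy, moves the barrier, counted from the reactant at its lowest located minimum, by 0.2 kcal/mol, which counts as about the same.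

One question remains: where does the step lead, once carbon dioxide has left and the ring stands complete? The step has a -51.2 kcal/mol reaction energy in electronic energy between the minima at the two ends of the path at B3LYP-D3(BJ)/def2-SVP in the gas phase. The same step has a -46.0 kcal/mol reaction energy in electronic energy between the minima at the two ends of the path at ωB97M-V/def2-TZVP//B3LYP-D3(BJ)/def2-SVP in the gas phase.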